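Read as drawn, `C[C:7](=O)[O:9]/[C:6](C)=[CH:3]\[C:5](c1ccco1)=[O:4]>>C[C:7](=O)[O:4]/[C:5](c1ccco1)=[CH:3]\[C:6](C)=[O:9]` has an acetyl group on O9 in its reactant, a methyl group on C6 and a furan ring on C5, attached through the ring carbon next to the furan oxygen. The step drawn here, read from left to right, is a 1,5-shift of an acyl group between the two oxygens of an enol ester of a 1,3-dicarbonyl compound.

The reactant is one molecule, and its reacting atoms lie along the chain O9, C6, C3, C5, O4. O9 is an ester oxygen, bonded to C6 and to the acyl carbon C7, which bears a methyl group and a carbonyl oxygen that stays out of the bond changes. C6 is an alkene carbon, joined by a double bond to C3. C3 carries one hydrogen and links the alkene to C5. C5 is a ketone carbon with O4 as its carbonyl oxygen, so the furan ring stands directly on that carbonyl. The double bond as drawn has O9 and C5 on the same side, cis across C6 and C3.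

The acyl carbon C7 changes partner: the O4-C7 bond forms and the O9-C7 bond breaks. Along the chain, C5-C3 rises to a double bond, C6-O9 rises to a double bond, O4-C5 drops to a single bond and C3-C6 drops to a single bond. In the product the acetyl group stands on O4, C5 is an enol ester carbon bearing O4 and the furan ring, and C6, still holding its methyl group, is a ketone carbon with O9 as its carbonyl oxygen.

Geometries from B3LYP-D3(BJ)/def2-SVP; on them electronic energies in the gas phase, barriers from the reactant at its lowest located minimum. The barrier of this step: 12.5 kcal/mol at B3LYP-D3(BJ)/def2-SVP; 14.3 kcal/mol at ωB97M-V/def2-TZVP; the move, +1.8 kcal/mol. Among the 160 steps of its class computed alike the median move is +1.8 kcal/mol; between +1.0 kcal/mol and +2.9 kcal/mol lie eight of ten: this step lies inside that span. In eight of ten or more of these steps the class's median, added to the barrier at B3LYP-D3(BJ)/def2-SVP, gave the barrier at ωB97M-V/def2-TZVP to within 1.1 kcal/mol: on a next step of the class computed alike allow for that much. On this step itself 12.5 kcal/mol with the median added gives 14.3 kcal/mol, 0.0 kcal/mol from the 14.3 kcal/mol at ωB97M-V/def2-TZVP: within that allowance.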